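First thought on seeing `COC(=O)[C:4](C(C)=O)=[N+:9]=[N-:5].c1coc([C:6]#[CH:2])c1>>COC(=O)[C@:4]1(C(C)=O)[N:9]=[N:5][C:6](c2ccco2)=[CH:2]1`: the ester group and the acetyl group both sit on C4. As drawn, from left to right, this step is a 1,3-dipolar cycloaddition of a diazo compound to an alkyne. Partner A is `COC(=O)[C:4](=[N+:9]=[N-:5])C(C)=O`, which bears C4, N5 and N9, and partner B is `[CH:2]#[C:6]c1ccco1`, which bears C2 and C6.

What must change in the drawing? C4-C2 and N5-C6 are the two bonds that form, C4-N9 drops to a single bond, and C2-C6 drops from a triple to a double bond. C6 carries the furan ring and C2 carries the hydrogen. The product is a five-membered ring of C4, N9, N5, C6 and C2, and C4 is the ring carbon that keeps both carbonyl groups.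

How should the electrons run between the two molecules? The forecaster reasoned that the two carbonyl groups should drain electron density from C4. It expected partner B to supply the electrons and the empty orbital of partner A to take them up.

Which ends should meet? The forecaster assumed that the furan ring would donate through C6. That should make the terminal carbon C2 the nucleophilic end. The forecaster pictured the main contact between an electrophilic C4 and a nucleophilic C2. A positive charge developing on C6 should be stabilised by the furan ring. It concluded that C4-C2 should be the shorter of the two new bonds at the transition state.

How high should the climb be? The forecaster argued that matched polarities should bring the barrier down. It also reasoned that the loss of alkyne linearity and conjugation should hold the barrier up. From these two opposing influences it guessed a value counted from the complex of the two partners.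

What should the transition state look like? The forecaster reasoned that a strongly exothermic step would pull the transition state toward the reactants. It also judged that both partners would need to distort a good deal. It concluded that the transition state would be central.

The calculation takes over here, and energies are given in electronic energy with zero-point energy at ωB97M-V/def2-TZVP//B3LYP-D3(BJ)/def2-SVP in the gas phase and a barrier is counted from the complex of the two partners, unless something else is named. How many stages does the path have? Along the path the bonds change in one stage.

What does it cost to bring the two partners to the saddle point? The electronic distortion energy of partner B at B3LYP-D3(BJ)/def2-SVP in the gas phase, 10.2 kcal/mol, is smaller than that of partner A, 27.0 kcal/mol. Against that cost stands an electronic interaction energy of -18.8 kcal/mol between the two distorted partners at the transition state at B3LYP-D3(BJ)/def2-SVP in the gas phase. The 27.0 kcal/mol of electronic energy to distort partner A, the 10.2 kcal/mol of electronic energy to distort partner B and the electronic interaction energy of -18.8 kcal/mol between them add up to the barrier of 18.4 kcal/mol in electronic energy above the separated molecules at B3LYP-D3(BJ)/def2-SVP in the gas phase.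

How high is the step from the complex? The calculation arrives at a barrier that comes to 25.2 kcal/mol above the complex of the two partners, in electronic energy with zero-point energy at ωB97M-V/def2-TZVP//B3LYP-D3(BJ)/def2-SVP in the gas phase. The blind forecast of 18.0 kcal/mol for the barrier in electronic energy with zero-point energy above the complex of the two partners at ωB97M-V/def2-TZVP//B3LYP-D3(BJ)/def2-SVP in the gas phase turned out 7.2 kcal/mol too low. The path as a whole carries a -36.9 kcal/mol reaction energy between the minima at the two ends of the path, in electronic energy with zero-point energy at ωB97M-V/def2-TZVP//B3LYP-D3(BJ)/def2-SVP in the gas phase.

Which pair of frontier orbitals lies closer? The gap from the HOMO of partner B to the LUMO of partner A at B3LYP-D3(BJ)/def2-SVP, 3.8 eV, is smaller than the gap from the HOMO of partner A to the LUMO of partner B at B3LYP-D3(BJ)/def2-SVP, 6.3 eV.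

Which way has charge moved between the molecules? By bond order is meant the Wiberg bond order in the IAO basis, by charge the IAO charge, at B3LYP-D3(BJ)/def2-SVP. In the computed structure, partner A has given up 0.05 e of charge at the transition state, and partner B has taken up 0.05 e of charge at the transition state.

Where do the two new bonds stand in space? The optimised saddle point has C4-C2 at 2.17 Å at the transition state. The forecast of 2.22 Å for C4-C2 turned out 0.05 Å too long, which counts as a hit. The second new bond stands at N5-C6 at 2.26 Å. The forecast of 2.55 Å for N5-C6 turned out 0.29 Å too long. The finished ring has C4-C2 at 1.49 Å at the product end of the path and N5-C6 at 1.43 Å.

How far have the bonds come at the transition state? The bond order of C4-C2 at the transition state, 0.32, and that of N5-C6, 0.28, are about the same. Of the bonds already present in the partners, the saddle point shows a bond order of 1.20 for C4-N9 at the transition state, a bond order of 2.40 for C2-C6 and a bond order of 2.33 for N9-N5. C4-C2 has covered 31% of the way to its product bond order, and N5-C6 has covered 26% of the way to its product bond order. The two forming bonds have made 29% of their change in bond order on average. The blind forecast that the transition state would be central does not hold: this is an early transition state.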